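Five atoms make up the ring in which the bonds change, and the reaction as drawn names them: `COC(=O)C[N+:8](=[CH2:2])[O-:6].CN(C)C(=O)[C:5]#[N:3]>>COC(=O)C[N:8]1[CH2:2][N:3]=[C:5](C(=O)N(C)C)[O:6]1`. They are C2, N8 and O6 on one side and N3 and C5 on the other. As drawn, from left to right, this step is a 1,3-dipolar cycloaddition of a nitrone to a cyano group. Two bonds form, C2-N3 and O6-C5, while C2-N8 drops to a single bond and N3-C5 drops from a triple to a double bond. In the drawn product, C5 carries the dimethylamide group and N8 carries the side chain with the ester group.

How high is the barrier of this step? A careful reader will ask what has to be known before that question has one answer: which kind of energy, counted from where, with which method, and in which medium? The convention comes first: here the level is ωB97M-V/def2-TZVP//B3LYP-D3(BJ)/def2-SVP in the gas phase, energies are told in electronic energy and a barrier is measured from the separated molecules, save where something else is named. On those terms, the calculation gives the saddle point a barrier that comes to 7.6 kcal/mol above the separated molecules, in electronic energy at ωB97M-V/def2-TZVP//B3LYP-D3(BJ)/def2-SVP in the gas phase.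

What becomes of that figure once the vibrations of the molecules are counted? With zero-point energy, the step has a barrier that comes to 9.4 kcal/mol above the separated molecules, in electronic energy with zero-point energy at ωB97M-V/def2-TZVP//B3LYP-D3(BJ)/def2-SVP in the gas phase. Enthalpy is the next kind to examine, and here the calculation arrives at a barrier that comes to 8.7 kcal/mol above the separated molecules, in enthalpy at ωB97M-V/def2-TZVP//B3LYP-D3(BJ)/def2-SVP in the gas phase. For free energy, the step shows a barrier that comes to 23.2 kcal/mol above the separated molecules, in free energy (harmonic, 1 atm) at ωB97M-V/def2-TZVP//B3LYP-D3(BJ)/def2-SVP in the gas phase. Does the treatment of the low modes matter? With that treatment, the step has a barrier that comes to 23.8 kcal/mol above the separated molecules, in free energy (low modes after Grimme, 1 atm) at ωB97M-V/def2-TZVP//B3LYP-D3(BJ)/def2-SVP in the gas phase.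

One choice remains open for a free energy. The standard state of a free energy for dissolved molecules is the reference concentration at which each species is taken to stand. On that footing, the harmonic treatment yields a barrier that comes to 21.3 kcal/mol above the separated molecules, in free energy (harmonic, 1 M) at ωB97M-V/def2-TZVP//B3LYP-D3(BJ)/def2-SVP in the gas phase. The low-mode treatment yields a barrier that comes to 21.9 kcal/mol above the separated molecules, in free energy (low modes after Grimme, 1 M) at ωB97M-V/def2-TZVP//B3LYP-D3(BJ)/def2-SVP in the gas phase.

Now the method has to be tested. What happens to the electronic barrier when the structures stay and the method changes? Keeping the structures of the saddle point and of the minima on both sides as B3LYP-D3(BJ)/def2-SVP gave them, the barrier in electronic energy above the separated molecules in the gas phase is 2.5 kcal/mol at B3LYP-D3(BJ)/def2-SVP, 8.8 kcal/mol at B3LYP-D3(BJ)/def2-TZVP, 6.3 kcal/mol at PBE0-D3(BJ)/def2-TZVP, 11.0 kcal/mol at ωB97X-D/def2-TZVP and 7.6 kcal/mol at ωB97M-V/def2-TZVP. Each of these can also be set against the level that produced the geometries. For the first pair, in electronic energy in the gas phase, the change from B3LYP-D3(BJ)/def2-SVP to B3LYP-D3(BJ)/def2-TZVP//B3LYP-D3(BJ)/def2-SVP raises the barrier, counted from the separated molecules, by 6.3 kcal/mol. For the second, in electronic energy in the gas phase, the change from B3LYP-D3(BJ)/def2-SVP to PBE0-D3(BJ)/def2-TZVP//B3LYP-D3(BJ)/def2-SVP raises the barrier, counted from the separated molecules, by 3.8 kcal/mol. For the third, in electronic energy in the gas phase, the change from B3LYP-D3(BJ)/def2-SVP to ωB97X-D/def2-TZVP//B3LYP-D3(BJ)/def2-SVP raises the barrier, counted from the separated molecules, by 8.5 kcal/mol.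

The medium is the last thing to question. What does a surrounding continuum do to the barrier? Four treatments give an answer. First, the barrier, counted from the separated molecules, rises by 6.0 kcal/mol on the way from the gas phase into a conductor-like polarizable continuum model of acetonitrile, at B3LYP-D3(BJ)/def2-SVP, in electronic energy. Next, the barrier, counted from the separated molecules, rises by 4.9 kcal/mol on the way from the gas phase into the SMD (solvation model based on density) continuum model of acetonitrile, at B3LYP-D3(BJ)/def2-SVP, in electronic energy. Then, the barrier, counted from the separated molecules, rises by 3.2 kcal/mol on the way from the gas phase into a conductor-like polarizable continuum model of toluene, at B3LYP-D3(BJ)/def2-SVP, in electronic energy. Finally, the barrier, counted from the separated molecules, rises by 2.7 kcal/mol on the way from the gas phase into the SMD (solvation model based on density) continuum model of toluene, at B3LYP-D3(BJ)/def2-SVP, in electronic energy.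

Where does the step lead, once the ring has closed? The step has a reaction energy that comes to -17.3 kcal/mol between the minima at the two ends of the path, in electronic energy at B3LYP-D3(BJ)/def2-SVP in the gas phase. It also has a reaction energy that comes to -20.6 kcal/mol between the minima at the two ends of the path, in electronic energy at ωB97M-V/def2-TZVP//B3LYP-D3(BJ)/def2-SVP in the gas phase.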